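Note to self on this pair of paths, starting from the drawing. `CN(C)C(=O)[N-:4]/[N+:1](C)=[N:6]/C` is a chain of three nitrogens, N4, N1 and N6. The end atom N4 has the formal minus charge and carries the dimethylcarbamoyl group. The middle atom N1 has the formal plus charge and carries a methyl group. The other end atom, N6, carries a methyl group as well and is joined to N1 by a double bond as drawn. The partner `Br[C:2]#[CH:9]` is an alkyne with bromine on C2 and hydrogen on C9. So the two ends of the chain carry different groups, and the two ends of the triple bond do too.

The chain ends can pair with the alkyne carbons in two ways. Path 1 is `CN(C)C(=O)[N-:4]/[N+:1](C)=[N:6]/C.Br[C:2]#[CH:9]>>CN(C)C(=O)[N:4]1[N:1](C)[N:6](C)[CH:9]=[C:2]1Br`: N6-C9 forms and N4-C2 forms. Its product `CN(C)C(=O)[N:4]1[C:2](Br)=[CH:9][N:6](C)[N:1]1C` has bromine on the ring carbon next to N4 and hydrogen on the ring carbon next to N6. Path 2 is `CN(C)C(=O)[N-:4]/[N+:1](C)=[N:6]/C.Br[C:2]#[CH:9]>>CN(C)C(=O)[N:4]1[N:1](C)[N:6](C)[C:2](Br)=[CH:9]1`: N6-C2 forms and N4-C9 forms. Its product `CN(C)C(=O)[N:4]1[CH:9]=[C:2](Br)[N:6](C)[N:1]1C` has bromine on the ring carbon next to N6 and hydrogen on the ring carbon next to N4. Each product as drawn has a five-membered ring, with the same substituents and with bromine and hydrogen swapped. In each, N6-N1 drops to a single bond, and the triple bond between C2 and C9 ends up as a ring double bond. At the transition state of either path the reacting atoms form a ring of five atoms.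

Which pairing should have the lower barrier? The forecaster reasoned that N4 would be the nucleophilic end of the chain and that N6 would be the less nucleophilic end. It reasoned that bromine would polarize the triple bond only mildly and that this mild bias would push the nucleophilic end toward C9. The forecaster argued that the dimethylcarbamoyl group would get in the way of bromine on path 1 and that path 2 would pair that group with the hydrogen on C9. The forecaster expected that path 2 would have the lower barrier because both tendencies would point that way.

What follows is electronic energy at ωB97M-V/def2-TZVP on geometries from B3LYP-D3(BJ)/def2-SVP in the gas phase wherever nothing else is named, with each barrier counted from the separated molecules. On the two barriers, the blind forecast that path 2 would have the lower barrier does not hold: the barrier in electronic energy above the separated molecules at ωB97M-V/def2-TZVP//B3LYP-D3(BJ)/def2-SVP in the gas phase on path 2, 13.8 kcal/mol, and that on path 1, 14.5 kcal/mol, are about the same. Put as a gap, the barrier in electronic energy above the separated molecules at ωB97M-V/def2-TZVP//B3LYP-D3(BJ)/def2-SVP in the gas phase of path 1 and that of path 2 lie 0.7 kcal/mol apart, which counts as about the same. Path 2 and path 1 lie too close to name a winner.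

What do the two transition states look like, then? By bond order is meant the Wiberg bond order in the IAO basis, by charge the IAO charge, at B3LYP-D3(BJ)/def2-SVP. The transition state is early in both paths. The two paths are about the same in the mean share of their change in bond order that the two forming bonds have made, the charge on N6 and the charge on N4, all at the transition state.

Where do the two saddle points part? The place to look is the balance between the two new bonds of each path. The calculation sets the two paths side by side: the synchronicity at the transition state of path 2, 0.94, is larger than that at the transition state of path 1, 0.84. Path 2 can be spelled out bond by bond: at the transition state of path 2, N4-C9 and N6-C2 are about equally far along.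

Does the swap of bromine and hydrogen show at the alkyne carbons? Path 2 has C2 with a charge of -0.19 e at the transition state of path 2 and C9 with a charge of -0.19 e. Path 1 has C9 with a charge of -0.20 e at the transition state of path 1 and C2 with a charge of -0.19 e.

And the products, once each ring is closed? For the two ring compounds, the reaction energy in electronic energy between the separate, relaxed molecules of the two sides at ωB97M-V/def2-TZVP//B3LYP-D3(BJ)/def2-SVP in the gas phase on path 2, -63.5 kcal/mol, is lower than that on path 1, -62.3 kcal/mol.

One more look at the same two saddle points: the barrier in electronic energy above the separated molecules at B3LYP-D3(BJ)/def2-SVP in the gas phase on path 2, 8.2 kcal/mol, and that on path 1, 8.1 kcal/mol, are about the same.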